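At the reactant end of the path stands `C[CH2:5]/[C:4](O)=[NH+:2]\[CH2-:6]`. N2 carries a formal positive charge and a hydrogen, and is drawn with a double bond to C4. On its other side N2 holds the methylene carbon C6, which carries the formal negative charge. C4 bears a hydroxyl group and is joined to C5, and C5 carries a methyl group and the hydrogen H5.

At the product end stands `C/[CH:5]=[C:4](/O)[NH:2][CH3:6]`. The former H5 now sits on C6, which has turned into a methyl group on N2, and the formal charges are gone. Between the two drawings, C5-H5 breaks and C6-H5 forms. C4-C5 rises to a double bond, and the bond between N2 and C4 is drawn single in the product.

What route does the hydrogen take? H5 leaves C5 and arrives at C6, and the chain between them runs through C4 and N2. The reacting atoms at the transition state form a ring of five: C5, C4, N2, C6 and H5.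

Three questions are open. How high is the barrier? Where on the path does the transition state lie? Do the breaking of the old bond to H5 and the making of the new one go together or one after the other?

To follow the bonds, two conventions are needed. For the bonding, by bond order is meant the Wiberg bond order in the IAO basis, by charge the IAO charge. For the energies, what follows is electronic energy at B3LYP-D3(BJ)/def2-SVP in the gas phase wherever nothing else is named, with each barrier counted from the minimum at the reactant end of the path.

Where do H5 and its two carbon partners stand at the start of the stretch in which the bonds change? In the calculation, 1% into the stretch of the path in which the bonds change, the electronic energy at B3LYP-D3(BJ)/def2-SVP in the gas phase stands at 5.3 kcal/mol above the minimum at the reactant end of the path; C6-H5 is 2.29 Å long (bond order 0.07), C5-H5 is 1.12 Å long (0.87).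

The next thing to look at is the top of the path. How high does it stand? The computed path has a 15.7 kcal/mol barrier in electronic energy above the minimum at the reactant end of the path at B3LYP-D3(BJ)/def2-SVP in the gas phase. A second treatment on the same geometries yields a 14.1 kcal/mol barrier in electronic energy above the minimum at the reactant end of the path at ωB97M-V/def2-TZVP//B3LYP-D3(BJ)/def2-SVP in the gas phase.

Where does this top lie? According to the calculation, the transition state lies at 56% of the stretch of the path in which the bonds change. The hydrogen at that place is held as follows: 56% into the stretch of the path in which the bonds change, the electronic energy at B3LYP-D3(BJ)/def2-SVP in the gas phase stands at 15.7 kcal/mol above the minimum at the reactant end of the path; C6-H5 is 1.60 Å long (bond order 0.40), C5-H5 is 1.35 Å long (0.54).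

How many stages does the transfer have? Here the path has a single stage.

Beyond the top, the thing to watch is again H5 between its two carbons, now on the product side. In the optimised path, 76% into the stretch of the path in which the bonds change, the electronic energy at B3LYP-D3(BJ)/def2-SVP in the gas phase stands at 3.6 kcal/mol above the minimum at the reactant end of the path; C6-H5 is 1.27 Å long (bond order 0.75), C5-H5 is 1.70 Å long (0.19).

There remains the question of sequence for the two bonds to H5. For the bond that is made, C6-H5 reaches half of its change at 61% of the stretch of the path in which the bonds change. For the bond that is given up, C5-H5 reaches half of its change at 60% of that stretch. As for the sequence, along the path C5-H5 and C6-H5 change together.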